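On seeing `C=C(O)[N+:1](C)([CH3:3])[O-:7]` and `C=C(O)[N:1](C)[O:7][CH3:3]` side by side, the forecaster pictured a methyl group that moves from the nitrogen to the oxygen next to it in a single motion. The drawn structures say what must happen. N1 carries a formal positive charge and four substituents: the oxide oxygen O7, the methyl carbon C3, a second methyl group and the vinyl carbon that bears a hydroxyl group. O7 carries the formal negative charge. In the product N1 and O7 are both neutral, and C3 is attached to O7. In the labelled reaction `C=C(O)[N+:1](C)([O-:7])[CH3:3]>>C=C(O)[N:1](C)[O:7][CH3:3]` the C3-N1 bond breaks and the C3-O7 bond forms, while N1 and O7 stay joined.

The forecaster reasoned that C3 would have to pass over the nitrogen-oxygen bond while partly bound to both heteroatoms. A methyl group was thought to offer no lone pair and no pi electrons for bridging, so the migrating carbon should be short of electrons at the crossing. The forecaster concluded that such a shift should be costly. It reasoned, mistakenly, that the vinyl group on nitrogen could feed electron density toward N1 as the positive charge is released, when in fact N1 gains a lone pair that it can donate to the vinyl group; it also thought that the second methyl group would help a little. The barrier was therefore expected to be somewhat reduced by these groups but still costly.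

On the look of the crossing point the forecaster argued from two sides. A reaction that removes the charge separation and trades the carbon-nitrogen bond for a carbon-oxygen bond should release energy, and that would speak for a crossing close to the reactant. The forecaster judged that the three-centre arrangement would override this pull, and that both partial bonds would be stretched to comparable lengths. The guess was a central transition state, and the breaking bond was expected to be slightly the shorter of the two partial bonds.

The geometry comes first in the calculation. The optimised reactant has a C3-N1 distance of 1.51 Å at the reactant end of the path. At the saddle point the same bond is found as a C3-N1 distance of 1.79 Å at the transition state. On this breaking bond, the forecast of 1.95 Å for C3-N1 was 0.16 Å too long. The new contact between the methyl carbon and the oxide oxygen appears there as a C3-O7 distance of 1.89 Å, and the finished bond shows a C3-O7 distance of 1.41 Å at the product end of the path. The blind forecast of 2.02 Å for C3-O7 at the transition state was 0.13 Å too long, which counts as a hit. The stationary point is characterised by a single imaginary frequency of 881i cm-1. Within that vibration, of the stretching of the two forming and breaking bonds in the imaginary mode, C3-O7 makes up 50%, and of the stretching of the two forming and breaking bonds in the imaginary mode, C3-N1 makes up 50%. As to the course between the two minima, the path runs in one stage.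

Distances tell where the atoms are; how the electrons are shared needs a further measure. For what comes next, the bond orders are of Wiberg's kind, in the IAO basis and the charges are IAO charges, at B3LYP-D3(BJ)/def2-SVP. The saddle point has a C3-N1 bond order of 0.52 at the transition state and a C3-O7 bond order of 0.38. Set against the end points, C3-N1 stands at 44% of its change in bond order, and C3-O7 stands at 36% of its change in bond order. For the pair as a whole, on average the two forming and breaking bonds stand at 40% of their change in bond order. Regarding the place of the saddle point along the path, the blind forecast that the transition state would be central holds: the transition state is central.

The charges of the three reacting atoms can be read in pairs, reactant beside saddle point. The nitrogen is found as N1 with a charge of 0.28 e at the reactant end of the path and as N1 with a charge of 0.06 e at the transition state. The oxide oxygen goes from O7 with a charge of -0.70 e at the reactant end of the path to O7 with a charge of -0.56 e at the transition state. The migrating carbon goes from C3 with a charge of -0.29 e at the reactant end of the path to C3 with a charge of -0.15 e at the transition state.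

What remains is the energy. For it a convention is needed: the level is ωB97M-V/def2-TZVP//B3LYP-D3(BJ)/def2-SVP in the gas phase and the energies are given in electronic energy, unless something else is named; a barrier is counted from the minimum at the reactant end of the path. Between reactant and product the calculation finds a -16.2 kcal/mol reaction energy in electronic energy between the minima at the two ends of the path at ωB97M-V/def2-TZVP//B3LYP-D3(BJ)/def2-SVP in the gas phase. The climb to the three-centre saddle point comes out as a 58.7 kcal/mol barrier in electronic energy above the minimum at the reactant end of the path at ωB97M-V/def2-TZVP//B3LYP-D3(BJ)/def2-SVP in the gas phase. Against this number, the blind forecast of 48.0 kcal/mol for the barrier in electronic energy above the minimum at the reactant end of the path at ωB97M-V/def2-TZVP//B3LYP-D3(BJ)/def2-SVP in the gas phase was 10.7 kcal/mol too low.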